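Let us start at the reactant end of the path, before any bond has started to change, and look at the molecule drawn there. Here is the step as drawn: `CC(C)C[C:3](=[O:7])[SiH3:4]>>CC(C)C[C:3][O:7][SiH3:4]`.

As drawn, from left to right, this step is a 1,2-shift of silicon from carbon to oxygen in an acylsilane.

Now take the reactant, `CC(C)C[C:3](=[O:7])[SiH3:4]`, atom by atom. What does C3 carry? It has three neighbours: O7 through a double bond, Si4 through a single bond, and a methylene carbon through a single bond. There is no hydrogen on C3. Where does the carbon chain go from there? The methylene carbon is joined to a carbon that bears two methyl groups and one hydrogen, so C3 carries an isobutyl group. And what sits on Si4? Three hydrogens, with C3 as its one remaining neighbour, so Si4 is the silicon of a silyl group. O7 has C3 as its one neighbour at this end of the path. Neither structure carries a formal charge.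

Now go to the other end, `CC(C)C[C:3][O:7][SiH3:4]`. What has happened to the silyl group? Si4 sits on O7, still with its three hydrogens, and it has no bond to C3. O7 now has two neighbours, C3 and Si4. C3 also has two neighbours, O7 and the methylene carbon, and still no hydrogen, so as drawn it is a carbene carbon.

Which bonds change on the way? Si4-O7 forms. Si4-C3 breaks. C3-O7 drops to a single bond. That makes one bond formed, one broken and a third changed in order, and all three lie among the same three atoms: C3, O7 and Si4. What stays as it was? The isobutyl group stays on C3, joined through the same methylene carbon, and no hydrogen moves anywhere in the step. Silicon is the atom that changes partners, and it carries its three hydrogens with it. The two bonds to keep your eye on along the path are therefore both bonds at Si4: Si4-O7 and Si4-C3. How far has each of them come at the saddle point?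

Counted from the minimum at the reactant end of the path, the energies are electronic, at B3LYP-D3(BJ)/def2-SVP in the gas phase; how far a bond has come is measured by the share made of its change in Wiberg bond order from end to end of the path. 36.6 kcal/mol is the barrier, +34.3 kcal/mol the reaction energy. The saddle point has Si4-O7 at 1.81 Å (bond order 0.48) and Si4-C3 at 2.08 Å (bond order 0.45). On the mean the two forming and breaking bonds have come 61% of their way at the saddle point; the 50 steps of its class computed alike show a median of 56%, eight of ten between 50% and 62%: this step lies at the upper edge of that span, within a point of its end. Halved at the median of their reaction energies, +32.5 kcal/mol, these steps show a median of 51% at the saddle points of the less uphill half and of 58% in the other half: in this class the bonds have come less far at the saddle points of the less uphill steps; this step is of the more uphill half. Taken class by class, 154 classes computed alike: the classes' saddle points lie at a median of 26% in the third with the most downhill median reaction energies (-108.0 kcal/mol to -35.0 kcal/mol), 39% in the middle third, 51% in the third at the uphill end (-10.0 kcal/mol to +38.3 kcal/mol); this step's class, at +32.5 kcal/mol, belongs to the last third; for related steps textbooks know this direction, the more downhill the earlier the saddle point, as the Hammond postulate. Within 6 points of the median of this step's class: there lie eight of ten or more of its steps, and so much a next step of the class has to allow for; less far the less uphill that next step is. On the same geometries the more reliable ωB97M-V/def2-TZVP gives this step a barrier of 29.5 kcal/mol and a reaction energy of +27.6 kcal/mol. At ωB97M-V/def2-TZVP the median reaction energy for this step's class would be about +26 kcal/mol in place of +32.5 kcal/mol.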